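Start with the drawing, using the trifluoromethyl case: `FC(F)(F)/[CH:7]=[CH:2]/[CH:9]=[CH2:5].O=C1C=CC(=O)[CH:1]=[C:8]1F>>O=C1C=CC(=O)[C@H:1]2[C@@H:7](C(F)(F)F)[CH:2]=[CH:9][CH2:5][C@@:8]12F`. The dienophile is the same in all four members: `O=C1C=CC(=O)[C:8](F)=[CH:1]1`. It is a six-membered ring with two carbonyl groups, and its reacting double bond joins C8 and C1. C8 carries a fluorine and sits next to one carbonyl carbon. C1 carries a hydrogen and sits next to the other carbonyl carbon. The ring's second double bond, the one between neither C8 nor C1, is drawn alike on both sides of the reaction, and so are the two carbonyl groups.

The diene here is `FC(F)(F)/[CH:7]=[CH:2]/[CH:9]=[CH2:5]`, a chain of four carbons running C7, C2, C9, C5. C7 and C5 are its two ends, C2 and C9 its inner carbons. C5 is a plain methylene end. C7 carries one hydrogen and the group that varies, which puts that group directly on a reacting atom.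

Two bonds form, C5-C8 and C7-C1, and they close a new six-membered ring made of C1, C7, C2, C9, C5 and C8. As drawn, the unsubstituted end of the diene goes to the fluorine-bearing carbon, and the substituted end goes to the hydrogen-bearing carbon. The product is `O=C1C=CC(=O)[C@:8]2(F)[CH2:5][CH:9]=[CH:2][C@H:7](C(F)(F)F)[C@H:1]12`. C8-C1 drops to a single bond. C2-C7 drops to a single bond, C5-C9 drops to a single bond, and C9-C2 rises to a double bond. After the step, C7 bears the varied group, one hydrogen, C2 and C1. C8 bears its fluorine, C5, C1 and a carbonyl carbon.

Note to self: every member has the ring fluorine on C8, and the name "fluoro" refers to the group on C7 alone. The three other dienes are `[CH2:5]=[CH:9]/[CH:2]=[CH:7]/F`, `[CH2:5]=[CH:9]/[CH:2]=[CH:7]/C` and `[CH2:5]=[CH:9]/[CH:2]=[CH:7]/Br`. Everything outside the group on C7 stays the same across the series. At the transition state the reacting atoms form a ring of six atoms in every member. Sorting by the atom bound to C7 gives two pairs. The trifluoromethyl and methyl members attach a carbon there, carrying three fluorines in one case and three hydrogens in the other. The fluoro and bromo members attach a single halogen atom. In all four the varied group sits on one of the new bonds, C7-C1, while the other new bond, C5-C8, has no varied group on either of its carbons.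

From the structures alone, how would the barriers rank? The forecaster reasoned that the dienophile would be the strongly electron-poor partner, so a richer diene should have a lower barrier. It thought that a drained diene would have a higher one. The forecaster judged that electronic effects would decide the ranking. The forecaster expected that the methyl group would give the richest diene and the lowest barrier. It expected that the trifluoromethyl group would pull density from the diene ends and that this member would sit highest. The forecaster argued that both halogens would fall in between, since each should combine inductive withdrawal with lone-pair donation. The forecaster thought that bromine would leave the diene more reactive than fluorine, since its lone pairs should mix better with the diene (a mistaken premise, as fluorine is the better π donor) and bromine's inductive pull should be weaker. It reasoned that the strong pull of fluorine would largely cancel its donation.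

On to energies. Unless something else is named, an energy here is an electronic energy at ωB97M-V/def2-TZVP on geometries from B3LYP-D3(BJ)/def2-SVP in the gas phase, and a barrier is counted from the separated molecules. Concerning the four barriers, the blind forecast that the barriers would rise in the order the methyl member, the bromo member, the fluoro member and the trifluoromethyl member holds as far as the calculation tells them apart: in rising order of the barrier in electronic energy above the separated molecules at ωB97M-V/def2-TZVP//B3LYP-D3(BJ)/def2-SVP in the gas phase: the methyl member, 14.1 kcal/mol; the fluoro member, 16.1 kcal/mol, and the bromo member, 16.7 kcal/mol, about the same; the trifluoromethyl member, 18.5 kcal/mol. Across the series the calculation finds a range of 4.4 kcal/mol between the lowest and the highest value of the barrier in electronic energy above the separated molecules at ωB97M-V/def2-TZVP//B3LYP-D3(BJ)/def2-SVP in the gas phase in the series.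

Which other quantity changes along with the barrier? One candidate is the reaction energy. In rising order of the reaction energy in electronic energy between the separate, relaxed molecules of the two sides at ωB97M-V/def2-TZVP//B3LYP-D3(BJ)/def2-SVP in the gas phase: the fluoro member, -46.2 kcal/mol, and the bromo member, -45.2 kcal/mol, about the same; the methyl member, -43.4 kcal/mol, and the trifluoromethyl member, -43.0 kcal/mol, about the same.

Does the reaction energy go along with the barrier here?

Among the four members, in two of the four pairs that differ in both, the lower barrier in electronic energy above the separated molecules at ωB97M-V/def2-TZVP//B3LYP-D3(BJ)/def2-SVP in the gas phase goes with the lower reaction energy between the separate, relaxed molecules of the two sides, in the other two with the higher: the two do not go one way together; in one further pair the barrier differs though the reaction energy does not.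

Next stop, the saddle point itself. By bond order is meant the Wiberg bond order in the IAO basis, by charge the IAO charge, at B3LYP-D3(BJ)/def2-SVP. In position along the path, the transition state is early in all four members.

Take C5-C8, the new bond with no varied group on either of its carbons. In rising order of the length of C5-C8 at the transition state: the methyl member, 2.07 Å; the bromo member, 2.15 Å; the fluoro member, 2.20 Å; the trifluoromethyl member, 2.24 Å.

Does the C5-C8 distance at the transition state go along with the barrier?

Among the four members, in every pair that differs in both, the lower barrier in electronic energy above the separated molecules at ωB97M-V/def2-TZVP//B3LYP-D3(BJ)/def2-SVP in the gas phase goes with the shorter C5-C8 distance at the transition state.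

The other new bond has the varied group on one of its carbons. In rising order of the length of C7-C1 at the transition state: the trifluoromethyl member, 2.20 Å, and the fluoro member, 2.21 Å, about the same; the bromo member, 2.26 Å; the methyl member, 2.32 Å.

Now put the two new bonds side by side within each member. C7-C1 at the transition state of the trifluoromethyl member, 2.20 Å, is shorter than C5-C8, 2.24 Å. At the transition state of the trifluoromethyl member, C7-C1 and C5-C8 are about equally far along. The halogen on C7 gives the next pair of facts: C5-C8 at the transition state of the fluoro member, 2.20 Å, and C7-C1, 2.21 Å, are about the same, and C5-C8 and C7-C1 are about equally far along at the transition state of the fluoro member. Two members remain open. C7-C1 at the transition state of the methyl member, 2.32 Å, is longer than C5-C8, 2.07 Å, while C5-C8 at the transition state of the bromo member, 2.15 Å, is shorter than C7-C1, 2.26 Å.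

Last quantity: the charge on the atom that carries the varied group. In rising order of the charge on C7 at the transition state: the bromo member, -0.17 e, and the trifluoromethyl member, -0.15 e, about the same; the methyl member, -0.05 e; the fluoro member, 0.21 e.

Does the charge on C7 at the transition state go along with the barrier?

Among the four members, in three of the four pairs that differ in both, the lower barrier in electronic energy above the separated molecules at ωB97M-V/def2-TZVP//B3LYP-D3(BJ)/def2-SVP in the gas phase goes with the more positive charge on C7 at the transition state, in the other one with the more negative; in one further pair the barrier differs though that charge does not.

C1 is the atom that C7 bonds to. The dienophile there shows C1 with a charge of -0.22 e at the transition state of the methyl member and C1 with a charge of -0.23 e at the transition state of the fluoro member. Next to those stand C1 with a charge of -0.21 e at the transition state of the bromo member and C1 with a charge of -0.20 e at the transition state of the trifluoromethyl member. At the two ends of the other new bond, the fluoro case has C5 with a charge of -0.26 e at the transition state of the fluoro member and C8 with a charge of 0.25 e.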